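`C[C:1](C)([C-:5]=[NH2+:6])/[C:7](N)=C\N`

Two methyl groups sit on C1, and an amino group sits on C7, in the step `C[C:1](C)([C-:5]=[NH2+:6])/[C:7](N)=C\N>>C[C:1](C)=[C:5](/[C:7](N)=C\N)[NH2:6]`. What changes in this step is this: a carbon-carbon bond forms, a carbon-carbon bond breaks, a carbon-carbon single bond becomes a double bond and a carbon-nitrogen double bond becomes a single bond; the class of this step holds steps that start from one molecule, taken from a public data set and computed anew, that share one pattern of such changes with it. For the class it counts which bonds change and which of them share an atom, nothing else in the molecule; no member has more than 10 non-hydrogen atoms.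

What is the reactant? C1 is a saturated carbon with four carbon neighbours: its two methyl groups, C5 and C7. C5 carries a formal negative charge, has no hydrogen, and is doubly bonded to N6, which bears two hydrogens and a formal positive charge. C7 is one end of a carbon-carbon double bond; the other end bears a second amino group and one hydrogen.

Which bonds change? C7 leaves C1 for its neighbour C5: C5-C7 forms and C7-C1 breaks. C5-N6 drops to a single bond, and C1-C5 rises to a double bond. At the saddle point C1, C5 and C7 form a three-membered ring, and N6 lies outside it.

What is new in the product? The double bond C1-C5 now joins the carbon with the two methyl groups to C5, which bears N6 as a neutral amino group and C7 as its carbon substituent. The two formal charges are gone.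

Counted from the minimum at the reactant end of the path: electronic energies, gas phase, geometries from B3LYP-D3(BJ)/def2-SVP throughout.

From B3LYP-D3(BJ)/def2-SVP to ωB97M-V/def2-TZVP this step's barrier goes from 24.3 kcal/mol to 27.1 kcal/mol: by +2.8 kcal/mol. Among the 137 steps of its class computed alike the median move is +3.5 kcal/mol; between +1.8 kcal/mol and +5.4 kcal/mol lie eight of ten: this step lies inside that span. The rule to carry over to a next step of this class computed alike: barrier at B3LYP-D3(BJ)/def2-SVP plus the class's median gives the barrier at ωB97M-V/def2-TZVP, within 1.9 kcal/mol for eight of ten or more of the steps counted. With nothing added this step's barriers at B3LYP-D3(BJ)/def2-SVP and at ωB97M-V/def2-TZVP lie 2.8 kcal/mol apart; with the median added the sum reads 27.8 kcal/mol and misses by 0.7 kcal/mol: within the allowance. The 137 steps counted include this step.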